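`C=C/[CH:2]=[CH:3]\[CH:9]=[CH:4]/[CH2:5]c1ccc(C#N)cc1>>C=C[CH2:2]/[CH:3]=[CH:9]\[CH:4]=[CH:5]\c1ccc(C#N)cc1`

`C=C/[CH:2]=[CH:3]\[CH:9]=[CH:4]/[CH2:5]C1CCC1>>C=C[CH2:2]/[CH:3]=[CH:9]\[CH:4]=[CH:5]\C1CCC1`

The pair shown is made of two reactions of a single class: each time, from left to right as drawn, a [1,5]-sigmatropic hydrogen shift.

Both reactions are built on one open chain of carbon atoms: a vinyl group on C2, then C3, C9, C4 and C5 in a row. On the left-hand side of each reaction stands the isomer with H5 on C5, a saturated carbon that also carries a second hydrogen and the varied group. On the right-hand side stands the isomer with the former H5 on C2, which is now the saturated carbon, holding a second hydrogen between the vinyl group and C3. H5-C2 is a new bond, and H5-C5 is lost. Along the chain, C5-C4 rises to a double bond and C9-C3 rises to a double bond, while C4-C9 drops to a single bond and C3-C2 drops to a single bond. The one group that is changed is the group on C5. In the 4-cyanophenyl member it is a benzene ring joined to C5 through a ring carbon, with the cyano group on the ring carbon opposite. In the cyclobutyl member it is a saturated ring joined to C5 through a ring carbon. That ring has four carbon atoms. On each side of both reactions the group stands on C5, an atom whose bonds change, next to C4 and four bonds along the chain from C2.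

The same structures, those optimised at B3LYP-D3(BJ)/def2-SVP, are used at both levels; gas phase and electronic energy are common to the four reaction energies; lower means more negative or less positive, and a lower member is named only where the two differ by more than 1.0 kcal/mol; one definition serves both members: right-hand side less left-hand side, taken between the reactant and the product, each at its lowest located minimum.

The 4-cyanophenyl member's reaction energy at B3LYP-D3(BJ)/def2-SVP amounts to 0.7 kcal/mol, the cyclobutyl member's to 4.9 kcal/mol; the 4-cyanophenyl member's reaction energy is the lower of the two, by 4.2 kcal/mol.

At B3LYP-D3(BJ)/def2-TZVP the reaction energy of the 4-cyanophenyl member is 0.5 kcal/mol and that of the cyclobutyl member 4.1 kcal/mol; the 4-cyanophenyl member's reaction energy is the lower of the two, by 3.6 kcal/mol.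

Run the cyclobutyl member's reaction forwards and the 4-cyanophenyl member's backwards, on paper: the energy of that exchange is the cyclobutyl member's reaction energy less the 4-cyanophenyl member's.

On going from B3LYP-D3(BJ)/def2-SVP to B3LYP-D3(BJ)/def2-TZVP the reaction energy of the 4-cyanophenyl member shifts by -0.2 kcal/mol, the one of the cyclobutyl member by -0.8 kcal/mol; that takes the difference from +4.2 kcal/mol to +3.6 kcal/mol: a change of 0.6 kcal/mol.

The count for this class covers 243 pairs built from 139 reactions: 0.3 kcal/mol is the median size of a difference's change, 0.4 kcal/mol that of a reaction energy's shift; in eight pairs out of ten the change is 0.6 kcal/mol or less; 143 pairs can be ranked at B3LYP-D3(BJ)/def2-SVP, and at B3LYP-D3(BJ)/def2-TZVP the ranking is unchanged in 124, reversed in none and lost, as too close, in 19; this pair was itself counted for the class.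

If a pair is a new one of this class, the difference at B3LYP-D3(BJ)/def2-TZVP can be put equal to the one at B3LYP-D3(BJ)/def2-SVP, a rule that is off by 0.6 kcal/mol or less eight times out of ten; the ranking is kept in 124 of 143 ranked pairs; a difference changes by 0.3 kcal/mol in the median, a reaction energy on its own shifts by 0.4 kcal/mol: more, though not twice as much; the counts compare one setting with the other and give no verdict on either level.

Held against that rule, this pair's difference changes by 0.6 kcal/mol, within the rule's 0.6 kcal/mol; at B3LYP-D3(BJ)/def2-SVP as at B3LYP-D3(BJ)/def2-TZVP, the lower reaction energy belongs to the 4-cyanophenyl member.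

How often such an estimate holds was counted on some computed cases of the class; for further cases it may hold less often.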